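What the forecaster could see were the drawn structures, the bonds that change, the level and the medium; what it could not see was any number of the calculation. The step before it is `C[C@H:4]([O:3][CH:2]=[CH2:9])[C:5]#[C:6]Br>>C[CH:4]=[C:5]=[C:6](Br)[CH2:9][CH:2]=[O:3]`.

As drawn, from left to right, this step is a propargyl Claisen-type [3,3]-sigmatropic rearrangement to an allene. In the computed transition state, the group on the carbon losing its bond to oxygen is pseudo-equatorial: seen along the breaking bond, it lies farther than that carbon's hydrogen from the carbon beyond the oxygen; the pseudo-axial arrangement was not computed, so this barrier is that of the pseudo-equatorial arrangement alone and is not shown to be the reaction's lowest.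

In the reactant, O3 carries two carbon groups. On one side it bears C2, the inner carbon of a vinyl group that ends in the methylene carbon C9. On the other side it bears C4, a carbon with one hydrogen, a methyl group and the alkyne. That alkyne runs from C5 to C6, and C6 carries the bromine. The drawing asks for two changes in the sigma framework: C9-C6 forms and O3-C4 breaks. At the transition state the reacting atoms form a ring of six atoms: O3, C2, C9, C6, C5 and C4. In the product, C2-O3 has risen to a double bond, so C2 is an aldehyde carbon, and C9-C2 has dropped to a single bond. C5-C6 goes from a triple bond to a double bond, and C4-C5 gains double-bond character, so C4, C5 and C6 form the allene, with the bromine on its end carbon.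

The forecaster reasoned that the methyl group on C4 would weaken O3-C4 and would stabilise the partial positive character appearing on C4. The forecaster judged that this should lower the barrier a little. The bromine on C6 was thought to resist the approach of C9. Its ability to stabilise charge at C6 and to steer electron density toward the forming bond should roughly cancel that resistance. The forecaster concluded that the barrier would sit near the ordinary value for this family of rearrangements. For the geometry, the forecaster argued that O3-C4 would stretch readily because it would be polar and already long in the reactant. C9-C6 was expected to remain a contact short of a bond. Neither bond was expected to come close to its final state, so the transition state should lie in the middle of the path.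

Turning to the calculation, what follows is electronic energy at PBE0-D3(BJ)/def2-SVP on geometries from B3LYP-D3(BJ)/def2-SVP in the gas phase wherever nothing else is named, with each barrier counted from the minimum at the reactant end of the path. Along the computed route, the path has a single stage. The step as a whole comes with a reaction energy in electronic energy between the minima at the two ends of the path at PBE0-D3(BJ)/def2-SVP//B3LYP-D3(BJ)/def2-SVP in the gas phase that comes to -29.3 kcal/mol.

How far does a surrounding continuum move the barrier? Going from the gas phase to the SMD (solvation model based on density) continuum model of acetonitrile at B3LYP-D3(BJ)/def2-SVP, in electronic energy, moves the barrier, counted from the reactant at its lowest located minimum, by 0.9 kcal/mol, which counts as about the same. Going from the gas phase to the SMD (solvation model based on density) continuum model of toluene at B3LYP-D3(BJ)/def2-SVP, in electronic energy, moves the barrier, counted from the reactant at its lowest located minimum, by 1.0 kcal/mol, which counts as about the same.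

The height of the barrier itself comes next: on the geometries optimised at B3LYP-D3(BJ)/def2-SVP, the saddle point's and those of the minima on both sides, the barrier in electronic energy above the minimum at the reactant end of the path in the gas phase comes to 24.4 kcal/mol at B3LYP-D3(BJ)/def2-SVP, 24.9 kcal/mol at B3LYP/6-31G(d), 30.2 kcal/mol at ωB97X-D/def2-SVP, 30.1 kcal/mol at ωB97X-D/def2-TZVP and 25.5 kcal/mol at PBE0-D3(BJ)/def2-SVP. The blind forecast of 29.5 kcal/mol for the barrier in electronic energy above the minimum at the reactant end of the path at PBE0-D3(BJ)/def2-SVP//B3LYP-D3(BJ)/def2-SVP in the gas phase was 4.0 kcal/mol too high.

The geometry of the crossing point is the next question. The forming bond ends up with a C9-C6 distance of 1.51 Å at the product end of the path. On this forming side the calculation places a C9-C6 distance of 2.17 Å at the transition state. The forecast of 2.20 Å for C9-C6 was 0.03 Å too long, which counts as a hit.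

The breaking bond starts from an O3-C4 distance of 1.43 Å at the reactant end of the path, and the optimised structure then has an O3-C4 distance of 1.72 Å at the transition state. The forecast of 1.98 Å for O3-C4 was 0.26 Å too long.

Charges are IAO charges and bond orders are Wiberg bond orders in the IAO basis, at B3LYP-D3(BJ)/def2-SVP. The two bonds that are made and broken carry C9-C6 with a bond order of 0.34 at the transition state and O3-C4 with a bond order of 0.57. On the carbonyl side of the ring, the calculation has C2-O3 with a bond order of 1.31 beside C9-C2 with a bond order of 1.52. On the allene side it has C4-C5 with a bond order of 1.27 beside C5-C6 with a bond order of 2.37. C9-C6 stands at 34% of its change in bond order, and O3-C4 stands at 38% of its change in bond order. O3-C4 and C9-C6 are about equally far along at the transition state. On average the two forming and breaking bonds stand at 36% of their change in bond order at the transition state. Concerning the position on the path, the blind forecast that the transition state would be central does not hold: the saddle point is early.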